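The ethyl member: `CC(C)[C:7]#[N+:4][O-:8].CC[C:3]#[C:1]C>>CC[c:3]1[c:7](C(C)C)[n:4][o:8][c:1]1C`. The trifluoromethyl member: `CC(C)[C:7]#[N+:4][O-:8].C[C:1]#[C:3]C(F)(F)F>>CC(C)[c:7]1[n:4][o:8][c:1](C)[c:3]1C(F)(F)F`.

The pair shown is made of two reactions of a single class: each time, from left to right as drawn, a 1,3-dipolar cycloaddition of a nitrile oxide to an alkyne.

One group differs between the two: C3 carries an ethyl group in the ethyl member and a trifluoromethyl group in the trifluoromethyl member. Left-hand side, in both: two separate molecules. One is the nitrile oxide, a chain of C7, N4 and O8 with an isopropyl group on C7, a triple bond C7-N4, and formal charges of plus on N4 and minus on O8. The other is the alkyne, with the triple bond C3-C1 and a methyl group on C1. Right-hand side: one molecule, a five-membered ring running C3, C7, N4, O8, C1 and back to C3, with no formal charges. Two bonds are new there: C7-C3 forms, and O8-C1 forms and closes the ring. The triple bonds C7-N4 and C3-C1 are gone; those atom pairs remain bonded, as ring bonds. The changed group sits directly on C3 on both sides: on the left C3 is an alkyne carbon, on the right a ring carbon holding the new bond to C7.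

The reaction energies compared are electronic ones, for the gas phase; either member's reaction energy is a difference between the separate, relaxed molecules of the two sides: right-hand side less left-hand side; a difference of 1.0 kcal/mol or less is too close to call; above that, the lower reaction energy is the more negative or less positive one; the same structures, those optimised at B3LYP-D3(BJ)/def2-SVP, are used at both levels.

Taken at B3LYP-D3(BJ)/def2-SVP, the reaction energy is -79.6 kcal/mol in the ethyl member's case and -85.9 kcal/mol in the trifluoromethyl member's, so that the trifluoromethyl member lies 6.3 kcal/mol lower.

For the reaction energy at ωB97M-V/def2-TZVP the calculation returns -82.6 kcal/mol for the ethyl member and -88.3 kcal/mol for the trifluoromethyl member: the trifluoromethyl member is lower in reaction energy by 5.7 kcal/mol.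

The trifluoromethyl member's reaction energy less the ethyl member's equals the energy of an exchange on paper, in which the trifluoromethyl member's reaction runs forwards and the ethyl member's backwards.

As the level changes, the ethyl member's reaction energy shifts by -3.0 kcal/mol, the trifluoromethyl member's by -2.4 kcal/mol; the difference was -6.3 kcal/mol and becomes -5.7 kcal/mol: a change of 0.6 kcal/mol.

Within the class (245 counted pairs from 172 reactions), the median sizes are 3.2 kcal/mol for the shift of a reaction energy and 0.5 kcal/mol for the change of a difference; in eight pairs out of ten the change stays at 1.1 kcal/mol or less; a lower member is named at B3LYP-D3(BJ)/def2-SVP in 156 pairs; at ωB97M-V/def2-TZVP that member stays lower in 135, gives way in none, and the call is too close in 21; this pair is one of the pairs counted for the class.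

If a further pair from the class is to be judged, take the difference as it stands at B3LYP-D3(BJ)/def2-SVP and use that value at ωB97M-V/def2-TZVP: eight pairs out of ten stay within 1.1 kcal/mol; of the 156 ranked pairs the ranking survives in 135; a difference changes by 0.5 kcal/mol in the median, a reaction energy on its own shifts by 3.2 kcal/mol: at least twice as much; the accuracy of either level is not what these counts test.

Carried over unchanged, this pair's difference would be off by 0.6 kcal/mol, within the 1.1 kcal/mol allowed; at B3LYP-D3(BJ)/def2-SVP as at ωB97M-V/def2-TZVP, the lower reaction energy belongs to the trifluoromethyl member.

How often such an estimate holds was counted on some computed cases of the class; for further cases it may hold less often.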